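I begin with the drawing. `Nc1nc2cc(-c3ccc(C(F)(F)F)cc3)sc2[c:8]([N:3]2[CH2:2][CH2:7][C:9]([F:1])([F:5])[CH2:4][CH2:10]2)[n:6]1` I start at the trifluoromethyl group and cross the benzene ring to the thiophene ring. That ring is fused to a pyrimidine ring with an amino group. At C8 of the pyrimidine I step onto N3, and N3 belongs to a saturated ring. I read it round: N3, C2, C7, C9, C4, C10, then back to N3. C9 carries F1 and F5. This ring is the moving part. The step is a piperidine ring leaving its chair. I keep my eyes on it from here on. OrbMol v2 (a neural network potential) produced the coordinates and energies. F1 on C9 is axial and F5 on C9 is equatorial in the starting chair. The path starts from this chair, which need not be the lower one.

The forecaster began with the torsions of the saturated ring, reasoning that leaving the chair forced them through eclipsing and that this was the main cost. It judged the torsions around N3 softer, as that nitrogen carried no axial hydrogen and was flattened by conjugation with the electron-poor heteroaromatic ring, and it thought this flattening already distorted the chair and raised the starting point. At C9 it took the wide carbon-carbon-carbon angle and the tight fluorine-carbon-fluorine angle to ease the passage through an eclipsed arrangement, with axial F1 also giving up mild contacts with the axial hydrogens on C2 and C10. Against this it set partial eclipsing of the fluorines with hydrogens on C4 and C7 in the twist form, while it thought dipole effects changed little. It also reasoned that the fused ring system on N3 had to stay roughly coplanar, with the sulfur side and N6 limiting the swing of C2 and C10 for a small penalty. It concluded with a barrier slightly below the cyclohexane-like value and a twist-boat clearly above the chair.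

Now I turn to the calculation. The ring sets out as a chair and ends as a boat-like form. I take the geometry first. In the chair the total of the bond angles around N3 is about 350°, at the top 348°, in the boat-like form about 360°. C8-N3 turns as well on the way. The twist about C8-N3 (zero when flat) measures about 30° at the top. The ring's puckering amplitude reads 0.58 Å at the top, against 0.57 Å in the chair and 0.73 Å in the boat-like form. Then I take the energies. Barriers count from the first minimum, as gas-phase electronic energy. The path begins with a climb of 9.6 kcal/mol to the saddle point. The path was traced from a single starting conformer. I hold the forecast up to this. On the barrier the forecaster named 9.5 kcal/mol, which is 0.1 kcal/mol too low. Counted from the start, the final form is 5.1 kcal/mol higher. On end minus start the forecaster gave 5.0 kcal/mol, which is 0.1 kcal/mol too low. The potential was fitted to ωB97M-V/def2-TZVPD. My last number from the path is 4.5 kcal/mol for the reverse step. The opposite chair lies beyond this step and was not computed.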